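`CC(=O)[CH:8]=[N+:2]=[N-:4].CCO[C:5]#[CH:3]>>CCO[C:5]1=[CH:3][N:4]=[N:2][C@H:8]1C(C)=O`

`C[CH:8]=[N+:2]=[N-:4].CCO[C:5]#[CH:3]>>CCO[C:5]1=[CH:3][N:4]=[N:2][C@@H:8]1C`

As drawn, from left to right, either reaction is a 1,3-dipolar cycloaddition of a diazo compound to an alkyne.

Both members use the same alkyne, ethoxyacetylene `[CH:3]#[C:5]OCC`, with an ethoxy group on C5 and a hydrogen on the end carbon C3. Both diazo partners have the same three-atom chain, C8, N2 and N4, and C8 carries one hydrogen in each. In both members, two new bonds form: C8-C5 and N4-C3. No bond breaks outright. C8-N2 drops to a single bond, and C5-C3, a triple bond in the alkyne, ends up as a double bond. The one thing changed is the group on C8. The acetyl member starts from diazoacetone `CC(=O)[CH:8]=[N+:2]=[N-:4]`, where C8 carries a carbonyl carbon bearing a methyl group. The methyl member starts from diazoethane `C[CH:8]=[N+:2]=[N-:4]`, where C8 carries a plain methyl group. That group sits directly on C8, a carbon that takes on one of the new bonds. The products are five-membered rings made of C8, N2, N4, C3 and C5, with N2 and N4 joined by a double bond, the ethoxy group on C5, and C8 as the one saturated ring carbon: `CCOC1=CN=N[C@H]1C(C)=O` for the acetyl member and `CCOC1=CN=N[C@@H]1C` for the methyl member.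

No lower barrier is named where the two lie within 1.0 kcal/mol; the barriers are given in electronic energy, in the gas phase; the zero of both barriers is the separated molecules; one set of geometries, from B3LYP-D3(BJ)/def2-SVP, serves both levels.

At B3LYP-D3(BJ)/def2-SVP, the acetyl member has a barrier of 15.0 kcal/mol and the methyl member one of 9.6 kcal/mol; the methyl member's is the lower by 5.4 kcal/mol.

The barriers at ωB97M-V/def2-TZVP are 19.2 kcal/mol for the acetyl member and 12.5 kcal/mol for the methyl member: the methyl member has the lower barrier, by 6.7 kcal/mol.

The acetyl member's barrier moves by +4.2 kcal/mol from B3LYP-D3(BJ)/def2-SVP to ωB97M-V/def2-TZVP, the methyl member's by +2.9 kcal/mol; the methyl member's barrier less the acetyl member's makes a gap of -5.4 kcal/mol before the change and of -6.7 kcal/mol after, a move of 1.3 kcal/mol.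

With 407 pairs of 380 reactions of this class counted, the sizes of the moves have these medians: 3.6 kcal/mol for a barrier, 0.4 kcal/mol for a gap; for eight of ten gaps the move is 1.1 kcal/mol or less; among the 282 pairs with a called gap at B3LYP-D3(BJ)/def2-SVP the order is the same at ωB97M-V/def2-TZVP for 258, the other way round for 5 and too close to call for 19; the count takes in this pair too.

With a further pair of the class in view, the gap at ωB97M-V/def2-TZVP is estimated as the gap at B3LYP-D3(BJ)/def2-SVP, plus or minus 1.1 kcal/mol in eight cases of ten; the barriers themselves move at least twice as far: 3.6 kcal/mol in the median against 0.4 kcal/mol; how true either level is lies outside these numbers.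

Worked on this pair: a move of 1.3 kcal/mol, beyond the allowance of 1.1 kcal/mol; the methyl member has the lower barrier at B3LYP-D3(BJ)/def2-SVP and at ωB97M-V/def2-TZVP alike: the order holds.

How often such an estimate holds was counted on some computed cases of the class; for further cases it may hold less often.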